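Which bonds must be made and broken in `CC(C)[S@:6](=[O:8])[S:7][CH2:5]c1cccc(C#N)c1>>CC(C)[S:6][OH:8].N#Cc1cccc([CH:5]=[S:7])c1`, and how high is the barrier of this step?

As drawn, from left to right, this step is a syn elimination of a thiosulfinate over five centres, giving a thiocarbonyl compound and a sulfenic acid.

The bond H5-O8 has to be made, and the bonds H5-C5 and S7-S6 have to be broken. One bond forms and two break. The left side of the drawing holds a single molecule, the thiosulfinate. Its sulfur S6 is drawn as a stereocentre and bears three partners: an isopropyl group, the second sulfur S7, and the oxygen O8, which is drawn with a double bond to S6. S7 has two neighbours, S6 and the carbon C5. C5 is a methylene carbon: it bears H5, a second hydrogen, and a benzene ring, and that ring carries a cyano group meta to C5. The five reacting atoms can be read along one unbranched chain of the reactant: O8, S6, S7, C5, H5. The atoms at the two ends of this chain, O8 and H5, are the pair that become bonded.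

The right side of the drawing holds two molecules. In the sulfenic acid, O8 bears the former H5 and is joined to S6 by a single bond, and S6 has the isopropyl group as its one other partner. In the thiocarbonyl compound, C5-S7 rises to a double bond, and S7 has C5 as its sole neighbour.

Measured from the reactant at its lowest located minimum, the two barriers share one level, B3LYP-D3(BJ)/def2-SVP, which also gave geometries and harmonic frequencies; the gas counts as ideal, 1 atm, 298.15 K; in this class one molecule passes through the saddle point.

A Gibbs free energy of activation adds to the electronic barrier the changes in zero-point energy, thermal enthalpy and, times minus the temperature, entropy.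

This step's barrier: 16.0 kcal/mol in electronic energy, 12.4 kcal/mol in free energy; the correction is -3.6 kcal/mol.

Among 96 steps of this class the correction runs from -4.1 kcal/mol to -2.8 kcal/mol in four cases of five, with -3.2 kcal/mol as its median; the step told here lies inside that range.

Once 3.2 kcal/mol was taken off, the electronic barrier came within the margin, 0.9 kcal/mol, of the barrier in free energy in at least four of five counted steps; estimate a further step likewise.

Here: 12.8 kcal/mol with the median correction, 12.4 kcal/mol by the calculation: 0.4 kcal/mol apart, inside the margin. The def2-SVP basis is too small for the bonds of oxidised sulfur. B3LYP-D3(BJ)/def2-SVP puts this step's electronic barrier too low: on the same geometries ωB97M-V/def2-TZVP gives 25.3 kcal/mol.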